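`C[C:2](C)=[S+:9][O-:5].COC[C:7](C(=O)OC)=[CH2:3]`

Two methyl groups on C2, a methoxycarbonyl group and a methoxymethyl group on C7, two hydrogens on C3: that is what stands at the reacting carbons in `C[C:2](C)=[S+:9][O-:5].COC[C:7](C(=O)OC)=[CH2:3]>>COC[C@:7]1(C(=O)OC)[C:2](C)(C)[S:9][O:5][CH2:3]1`. The step drawn here, read from left to right, is a 1,3-dipolar cycloaddition of a sulfine (a thiocarbonyl oxide) to an alkene.

Left side first. The sulfine `C[C:2](C)=[S+:9][O-:5]` has C2 double-bonded to S9; S9 carries the formal positive charge, and O5, bonded to S9, carries the formal negative charge. The alkene `[CH2:3]=[C:7](COC)C(=O)OC` has its double bond between C7 and C3, with C3 as the methylene end. The right side is one neutral molecule, `COC[C@@:7]1(C(=O)OC)[CH2:3][O:5][S:9][C:2]1(C)C`, with no formal charges. It is a five-membered ring with one sulfur and one oxygen as neighbours. Two bonds are new: C2-C7 joins the two substituted carbons, and O5-C3 joins the oxygen to the methylene end. No bond is gone outright in the drawing. C2-S9 drops to a single bond, and C7-C3 drops to a single bond. S9 ends up with two single bonds, to C2 and O5. C7 is a stereocentre in the product, drawn with one defined configuration.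

The comparison is of electronic energies in the gas phase; reaction energies are differences between the separate, relaxed molecules of the two sides; both levels are run on one set of geometries, from B3LYP-D3(BJ)/def2-SVP. The reaction energy of this step is -35.9 kcal/mol at B3LYP-D3(BJ)/def2-SVP, -28.8 kcal/mol at ωB97M-V/def2-TZVP, a shift of +7.1 kcal/mol. Among the 512 steps counted for this class, the median shift is +8.1 kcal/mol, with eight of ten between +6.5 kcal/mol and +9.6 kcal/mol; this step is among those counted and lies inside that span. Given a further step of the class, add 8.1 kcal/mol to the value at B3LYP-D3(BJ)/def2-SVP, and the result estimates that step's reaction energy at ωB97M-V/def2-TZVP; 1.6 kcal/mol is the margin, as far as that span reaches from the median; what the margin covers is the shift's spread among the counted steps, not the error of either level. On this step: -35.9 kcal/mol plus 8.1 kcal/mol gives -27.8 kcal/mol, against -28.8 kcal/mol at ωB97M-V/def2-TZVP; the two values lie 1.0 kcal/mol apart, inside the margin.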